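The ring of reacting atoms at the saddle point of `C[NH:4][C:2](=O)[CH2:5]C>>C[CH3:5].C[N:4]=[C:2]=O` has four members: C2, N4, H4 and C5. Sorted by what happens to the bonds, this step stands with steps that start from one molecule, from two public data sets, recomputed at one level, in which likewise a carbon-hydrogen bond forms, a carbon-carbon bond breaks, a hydrogen-nitrogen bond breaks and a carbon-nitrogen single bond becomes a double bond. The sorting looks at the changing bonds and at which of them share an atom, at nothing beyond in the molecule; the members hold up to 9 non-hydrogen atoms. The starting material `C[CH2:5][C:2](=O)[NH:4]C` is a secondary amide. Its nitrogen, N4, bears a methyl group and the hydrogen H4 and is bonded to the carbonyl carbon C2. C2 bears the carbonyl oxygen and the methylene carbon C5, and C5 bears a methyl group, which completes an ethyl group on C2. The N4-H4 bond breaks, and so does the C5-C2 bond, which separates the ethyl group from the carbonyl carbon. H4 passes to C5, where the C5-H4 bond forms and the ethyl group becomes ethane, `C[CH3:5]`, with C5 bearing three hydrogens and a methyl group. C2-N4 rises to a double bond, and the remainder is methyl isocyanate, `C[N:4]=[C:2]=O`: C2 now bears N4 and the oxygen, each by a double bond, and N4 bears the methyl group and C2. The two barriers are taken from the minimum at the reactant end of the path; one level serves throughout, B3LYP-D3(BJ)/def2-SVP in the gas phase, for geometries and harmonic frequencies too; in this class one molecule passes through the saddle point. To the electronic barrier is added the change in zero-point energy, the energy that a molecule's vibrations keep even at absolute zero. This step's barrier goes from 83.7 kcal/mol in electronic energy to 77.9 kcal/mol with zero-point energy: by -5.8 kcal/mol. Over 163 counted steps of the class: a median correction of -5.1 kcal/mol, -6.6 kcal/mol to -3.5 kcal/mol for four in five; this step's correction lies inside that range. On a further step of the class take 5.1 kcal/mol off the electronic barrier and keep a margin of 1.6 kcal/mol: that held in at least four of five counted steps. Checked on this step itself: 78.6 kcal/mol from the rule, 77.9 kcal/mol from the calculation, a distance of 0.7 kcal/mol, inside the margin.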